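On the left of `CC[C:8](=[O:5])/[CH:2]=[C:3](/C)[O:6][C:9](=O)c1c(F)c(F)c(F)c(F)c1F>>CC/[C:8]([O:5][C:9](=O)c1c(F)c(F)c(F)c(F)c1F)=[CH:2]/[C:3](C)=[O:6]`, C3 carries a methyl group and O6, and O6 is joined to C9. C9 is a carbonyl carbon with a pentafluorophenyl ring on it, fluorine at all five free ring positions. C8 is a ketone carbon: an ethyl group on it, a double bond to O5. Between those two carbons sits C2, with one hydrogen, singly bonded to C8 and doubly bonded to C3. O5 and O6 hang on the two ends of the three-carbon stretch C8-C2-C3. The reactant is an enol ester: the parent diketone has an acetyl end and a propanoyl end, and the acetyl end is the one in enol form, acylated on O6. In the reaction the pentafluorobenzoyl group moves from one oxygen to the other: O5-C9 forms and O6-C9 breaks. Along the chain, O5-C8 drops to a single bond, C8-C2 rises to a double bond, C2-C3 drops to a single bond, and C3-O6 rises to a double bond. New in the product: O5 is the ester oxygen, on the carbon with the ethyl group, and O6 is the carbonyl oxygen of an acetyl group at C3.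

Of this reaction's class 35 reactions are computed by us and summarised on a card (the numbers of one class's reactions, counted together); each is, as drawn, a 1,5-shift of an acyl group between the two oxygens of an enol ester of a 1,3-dicarbonyl compound; they all start from an enol formate, acetate or other ester formed at the acetyl group of a 1,3-diketone, or an enol acetate formed at the formyl group of a 3-oxoaldehyde; they have 14 to 23 non-hydrogen atoms in all. All energies here are electronic, at ωB97M-V/def2-TZVP//B3LYP-D3(BJ)/def2-SVP in the gas phase, and a barrier is measured from the minimum at the reactant end of the path. Half of the card's barriers lie under 14.5 kcal/mol, half over it; the middle eight tenths reach from 12.4 kcal/mol to 16.6 kcal/mol. The card's test on itself: each member is left out in turn and given the median of the others; the mean absolute error is 1.1 kcal/mol, and 77% of the estimates lie within two kcal/mol. For this reaction the estimate, the median of the other members, is 14.5 kcal/mol. Computed, this reaction's barrier comes to 13.8 kcal/mol. The range of eight in ten of the card's barriers has this one inside it. The estimate is 0.7 kcal/mol too high; this miss is smaller than the card's mean error, 1.1 kcal/mol. At the saddle point, for O5-C9 the card's middle eight tenths run from 1.67 Å to 1.78 Å, the card's estimate is 1.75 Å, the calculated length 1.68 Å; for O6-C9 the card's middle eight tenths run from 1.68 Å to 1.80 Å, the card's estimate is 1.76 Å, the calculated length 1.68 Å.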